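How high is the barrier of the step `CCC(=O)[N-:1][N+:8](C)=[CH2:7].COC[C:3]#[CH:6]>>CCC(=O)[N:1]1[N:8](C)[CH2:7][C:3](COC)=[CH:6]1`, how long are its two forming bonds at the transition state, and where on the path does that transition state stand?

The forecaster could see the structures, the bonds that change, the level, the medium and what was asked, and it could see no number of the calculation. As drawn, from left to right, this step is a 1,3-dipolar cycloaddition of an azomethine imine to an alkyne. Partner A is `[CH2:7]=[N+:8](C)[N-:1]C(=O)CC`, which bears N1, C7 and N8, and partner B is `[CH:6]#[C:3]COC`, which bears C3 and C6.

The answer starts from the drawn structures. In partner A the acyl group sits on N1, which carries the formal negative charge. N8 carries the formal positive charge, a methyl group and a double bond to C7. In partner B, C6 is the terminal carbon of the triple bond and C3 carries the methoxymethyl group. Two bonds form, C7-C3 and N1-C6. C7-N8 drops to a single bond, and C3-C6 is drawn as a double bond on the product side. The product is `CCC(=O)N1C=C(COC)CN1C`. Its ring has five members, two of them nitrogen.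

The forecaster reasoned that the acyl group on N1 would delocalize the negative charge into the carbonyl and leave a somewhat less reactive dipole. It expected the alkyne to be neither strongly activated nor deactivated by its weakly donating methoxymethyl group. The forecaster argued that the linear triple bond would have to bend substantially on the way to the ring. It concluded that the barrier would exceed that of a matched push-pull pair.

For the lengths, the forecaster reasoned that C7 would be the electrophilic end of the dipole. It expected the carbon-carbon bond to C3 to be the shorter of the two forming bonds. The forecaster thought the acylated nitrogen a softer, more delocalized nucleophile, and it expected N1-C6 to be the longer one. The forecaster judged that both distances would stay distant from their final values and that the alkyne would be only partly bent. It pictured a transition state midway between reactants and product.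

Now the calculation. Unless the sentence names something else, read every energy as enthalpy at ωB97M-V/def2-TZVP on geometries from B3LYP-D3(BJ)/def2-SVP in the gas phase and every barrier as measured from the separated molecules. Overall, the drawn change has a -62.0 kcal/mol reaction energy in enthalpy between the separate, relaxed molecules of the two sides at ωB97M-V/def2-TZVP//B3LYP-D3(BJ)/def2-SVP in the gas phase.

Two questions about the partners come ahead of the height itself. Between the two possible frontier pairings, the gap from the HOMO of partner B to the LUMO of partner A at B3LYP-D3(BJ)/def2-SVP, 5.6 eV, is smaller than the gap from the HOMO of partner A to the LUMO of partner B at B3LYP-D3(BJ)/def2-SVP, 6.6 eV. The energy of the saddle point splits into distortion and interaction: the 12.6 kcal/mol of electronic energy to distort partner A, the 7.3 kcal/mol of electronic energy to distort partner B and the electronic interaction energy of -12.2 kcal/mol between them add up to the barrier of 7.7 kcal/mol in electronic energy above the separated molecules at B3LYP-D3(BJ)/def2-SVP in the gas phase.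

The height asked for is a barrier of 13.2 kcal/mol in enthalpy above the separated molecules at ωB97M-V/def2-TZVP//B3LYP-D3(BJ)/def2-SVP in the gas phase. The blind forecast of 17.0 kcal/mol for the barrier in enthalpy above the separated molecules at ωB97M-V/def2-TZVP//B3LYP-D3(BJ)/def2-SVP in the gas phase proved 3.8 kcal/mol too high.

The geometry comes next, one forming bond at a time. The carbon-carbon bond of the ring has C7-C3 measuring 1.51 Å at the product end of the path, and the optimised transition state has C7-C3 measuring 2.30 Å at the transition state. The forecast of 2.20 Å for C7-C3 proved 0.10 Å too short, which counts as a hit.

The bond from nitrogen to the terminal carbon gives N1-C6 measuring 1.40 Å at the product end of the path, and the optimised transition state has N1-C6 measuring 2.27 Å at the transition state. The forecast of 2.50 Å for N1-C6 proved 0.23 Å too long.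

Lengths alone leave open how far the electrons have moved, so the last part of the answer looks at bond orders and charges. Charges are IAO charges and bond orders are Wiberg bond orders in the IAO basis, at B3LYP-D3(BJ)/def2-SVP. The forming bonds show a bond order of 0.27 for C7-C3 at the transition state and a bond order of 0.26 for N1-C6. Beside them stand a bond order of 1.45 for C7-N8 and a bond order of 2.54 for C3-C6. For the internal alkyne carbon, the two ends of the comparison give a charge of -0.07 e on C3 at the reactant end of the path and a charge of -0.11 e on C3 at the transition state. For the terminal alkyne carbon, the same two points give a charge of -0.23 e on C6 at the reactant end of the path and a charge of -0.18 e on C6 at the transition state.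

Progress along the path can then be stated bond by bond. C7-C3 has made 26% of its change in bond order, and N1-C6 has made 22% of its change in bond order. At the transition state, C7-C3 and N1-C6 are about equally far along, and the step has a synchronicity of 0.90 at the transition state. The path has a single stage. The two forming bonds have made 24% of their change in bond order on average at the transition state. On the position of the saddle point along the path, the blind forecast that the transition state would be central does not hold: the transition state is early.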